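`CC[N+:1](=[CH2:8])[C-:4](C#N)[C:3](C(OC)OC)=[O:5]`

Which bond has to be made, and which broken, around C8 and O5 in `CC[N+:1](=[CH2:8])[C-:4](C#N)[C:3](C(OC)OC)=[O:5]>>CC[N:1]1[CH2:8][O:5][C:3](C(OC)OC)=[C:4]1C#N`? The step drawn here, read from left to right, is a ring closure of an acyl azomethine ylide to a 4-oxazoline.

Start on the left, and what do you see? You see an open chain with no ring in it and two formal charges: a plus on N1 and a minus on C4. N1 is double-bonded to C8, the methylene end of the molecule. C3 is double-bonded to O5, the carbonyl oxygen, and C3 is joined to C4 by a single bond.

Now, what stands on the right? You have a neutral five-membered ring, with one nitrogen and one oxygen among its members.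

Which bond is new? C8-O5 forms, and that closes the ring. Which bond is gone? None of the drawn connections is lost outright, so look at the double bonds. N1-C8 drops to a single bond. C3-O5 drops to a single bond as well. C4-C3 rises to a double bond, and you find it inside the ring.

What sits at the reacting atoms? N1 carries an ethyl group, C4 carries a cyano group and C3 carries a dimethoxymethyl group, while C8 bears two hydrogens.

The two reaction energies told here are taken between the reactant and the product, each at its lowest located minimum, as the product side's energy less the reactant side's; throughout this class one molecule becomes another; a single level serves throughout, B3LYP-D3(BJ)/def2-SVP in the gas phase, for geometries and harmonic frequencies too. This step has an electronic reaction energy of -3.3 kcal/mol; with zero-point energy it stands at -2.3 kcal/mol: a correction of +1.0 kcal/mol. The correction is a change in zero-point energy, the energy that every vibration keeps even at absolute zero: no molecule is gained or lost here, so the correction reflects stiffer or softer vibrations, not more or fewer of them. Over all 17,607 computed steps in which one molecule becomes another, whatever their class, none larger than 26 non-hydrogen atoms, the corrections have their median at 0.0 kcal/mol; -0.9 kcal/mol to +1.9 kcal/mol holds four in five; so the rule by the count of molecules reads, for a step of no known class: its electronic reaction energy unchanged, with 1.9 kcal/mol as the margin. Taken by itself, this class has 55 counted steps with a median correction of +1.1 kcal/mol, and +0.9 kcal/mol to +1.3 kcal/mol holds four in five; this step lies inside that range. Knowing the class sharpens the estimate: add 1.1 kcal/mol to the electronic reaction energy of a further step to reach the one with zero-point energy, margin 0.2 kcal/mol, that range's farthest reach from its median, which covers at least four in five of the counted steps; such a margin covers the correction alone and says nothing of how accurate either reaction energy is. Worked on this step, the rule by the count of molecules keeps -3.3 kcal/mol; the calculation has -2.3 kcal/mol; the two lie 1.0 kcal/mol apart, inside the count's margin of 1.9 kcal/mol. Worked with the class's median, -3.3 kcal/mol plus 1.1 kcal/mol comes to -2.2 kcal/mol, which lies 0.1 kcal/mol from the computed -2.3 kcal/mol, inside the class's margin of 0.2 kcal/mol; on this step the class's rule is the closer of the two.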